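`Fc1c(F)c(F)c([N:9]=[N+:3]=[N-:1])c(F)c1F.CO[CH:2]=[CH2:6]`

Five atoms make up the ring in which the bonds change: N9, N3 and N1 of the azide chain, and C2 and C6 of the alkene. Take nothing about them on trust; start from what is drawn. The reaction is `Fc1c(F)c(F)c([N:9]=[N+:3]=[N-:1])c(F)c1F.CO[CH:2]=[CH2:6]>>CO[C@@H:2]1[N:1]=[N:3][N:9](c2c(F)c(F)c(F)c(F)c2F)[CH2:6]1`. As drawn, from left to right, this step is a 1,3-dipolar cycloaddition of an azide to an alkene. Read the left side with care. N9 is the azide nitrogen bonded to the ring of six carbons that carries five fluorine atoms, N3 is the central nitrogen with its formal positive charge, and N1 is the terminal nitrogen with its formal negative charge. In the other partner C2 bears the methoxy group and C6 is the methylene end, joined to C2 by a double bond. The two carbon ends differ as drawn: C2 bears oxygen, C6 two hydrogens. Now the right side. Two bonds form: N9-C6 and N1-C2. The nitrogen that bears the fluorinated ring meets the methylene end, and the terminal nitrogen meets the carbon with the methoxy group. A ring of five atoms closes. N9-N3 drops to a single bond, and C6-C2 drops to a single bond. N1 and N3 are drawn with a double bond on both sides.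

The numbers come with conditions, and those go first. Unless the sentence names something else, read every energy as electronic energy at B3LYP-D3(BJ)/def2-SVP in the gas phase and every barrier as measured from the complex of the two partners. Bond orders are Wiberg bond orders in the IAO basis.

Now the path, from the reactant end. Where does the transition state lie? 44% of the stretch of the path in which the bonds change lies before the transition state. And N9 and C6, and N1 and C2: how far apart do they stand? At 44% of the stretch of the path in which the bonds change, the electronic energy at B3LYP-D3(BJ)/def2-SVP in the gas phase is 23.4 kcal/mol above the complex of the two partners, with N9-C6 at 2.12 Å (bond order 0.34), N1-C2 at 2.16 Å (0.34). How high is the barrier, then? The calculation finds a barrier of 23.4 kcal/mol above the complex of the two partners, in electronic energy at B3LYP-D3(BJ)/def2-SVP in the gas phase. Beside it stands a barrier of 27.3 kcal/mol above the complex of the two partners, in electronic energy at ωB97M-V/def2-TZVP//B3LYP-D3(BJ)/def2-SVP in the gas phase. Is this transition state early or late? At the transition state the two forming bonds stand, on average, at 36% of their change in bond order; under 40% counts as early and over 60% as late, so it is early; the per cent of the stretch measures something else, the place on the way. Do N1-C2 and N9-C6 change together, or one after the other? Along the path N1-C2 and N9-C6 change together. Along the path the bonds change in one stage.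

And what of N9-C6 and N1-C2 on the far side of the barrier? At 96% of the stretch of the path in which the bonds change, the electronic energy at B3LYP-D3(BJ)/def2-SVP in the gas phase is 7.2 kcal/mol below the complex of the two partners, with N9-C6 at 1.58 Å (bond order 0.90), N1-C2 at 1.61 Å (0.88). The path goes on beyond the point at 96% of that stretch: the energy there is still 9.3 kcal/mol above the minimum at the product end of the path. The calculation gives a reaction energy of -16.5 kcal/mol between the minima at the two ends of the path, in electronic energy at B3LYP-D3(BJ)/def2-SVP in the gas phase.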